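`NC1[CH2:5][CH:2]1[OH:7].[H]/[N:6]=[CH:3]\C`

Start with the ring of atoms in which the bonds change: at the saddle point the reacting atoms form a ring of six, namely H7, O7, C2, C5, C3 and N6. Walk round it with me. You have two molecules, `NC1[CH2:5][CH:2]1[OH:7]` and `[H]/[N:6]=[CH:3]\C`. In the cyclopropanol, C2 carries the hydroxyl group, and C5 is the methylene carbon next to it in the three-membered ring. In the imine, C3 is doubly bonded to N6.

What has to happen to reach `C[CH:3]([NH2:6])[CH2:5]C(N)[CH:2]=[O:7]`? C5-C2 breaks, and that opens the small ring. C3-C5 forms, which ties the methylene carbon to the imine carbon. O7-H7 breaks and N6-H7 forms, and the hydrogen passes from oxygen to nitrogen. C2-O7 rises to a double bond, leaving an aldehyde, and C3-N6 drops to a single bond, leaving an amine. Two bonds form and two break, all within that one step.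

Now you need an energy. Here is the convention: what follows is electronic energy at B3LYP-D3(BJ)/def2-SVP in the gas phase wherever nothing else is named, with each barrier counted from the separated molecules. The saddle point and the minima on both sides were optimised at B3LYP-D3(BJ)/def2-SVP, and every other level is a single point on those geometries. How high is the barrier at the geometry's own level? The calculation finds a 21.4 kcal/mol barrier in electronic energy above the separated molecules at B3LYP-D3(BJ)/def2-SVP in the gas phase.

What does a change of level do to that number? How large is each shift, and which way does it go? Take the levels one by one, and hear the shifts ahead of the barriers. Begin here: set against B3LYP-D3(BJ)/def2-SVP, B3LYP/def2-SVP//B3LYP-D3(BJ)/def2-SVP raises the barrier, counted from the separated molecules, by 5.6 kcal/mol, both in electronic energy in the gas phase. Next in line, set against B3LYP-D3(BJ)/def2-SVP, M06-2X/def2-TZVP//B3LYP-D3(BJ)/def2-SVP raises the barrier, counted from the separated molecules, by 10.8 kcal/mol, both in electronic energy in the gas phase. For the remaining level, set against B3LYP-D3(BJ)/def2-SVP, ωB97M-V/def2-TZVP//B3LYP-D3(BJ)/def2-SVP raises the barrier, counted from the separated molecules, by 10.1 kcal/mol, both in electronic energy in the gas phase.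

And the barriers themselves, in the same order of levels? On the same geometries you get a 27.0 kcal/mol barrier in electronic energy above the separated molecules at B3LYP/def2-SVP//B3LYP-D3(BJ)/def2-SVP in the gas phase. Then comes a 32.2 kcal/mol barrier in electronic energy above the separated molecules at M06-2X/def2-TZVP//B3LYP-D3(BJ)/def2-SVP in the gas phase. The list closes with a 31.5 kcal/mol barrier in electronic energy above the separated molecules at ωB97M-V/def2-TZVP//B3LYP-D3(BJ)/def2-SVP in the gas phase.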